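Bonds that change in `CC(C)[C:3]1=[CH:5][C@@H:9](C)[S:6](=O)(=O)[CH2:1]1>>CC(C)[C:3](/[CH:5]=[CH:9]\C)=[CH2:1].O=[S:6]=O`: C9-S6 breaks, C1-S6 breaks, C9-C5 rises to a double bond, C3-C1 rises to a double bond, and C5-C3 drops to a single bond. So two bonds break and none forms outright; the other three only change order.

Left side. The ring has five atoms, and going around it they run S6, C1, C3, C5, C9, then back to S6. S6 carries two oxygens, each doubly bonded, and stands between C1 and C9. C1 is a plain methylene. C3 bears the isopropyl group and holds the ring's one double bond, to C5. C5 carries a single hydrogen. C9 bears a methyl group and a hydrogen, and it is the one stereocentre. Each carbon on sulfur is one atom away from the double bond: C1 sits next to C3, and C9 sits next to C5.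

Right side. Sulfur leaves with both its oxygens as sulfur dioxide. The four carbons C1, C3, C5 and C9 stay joined as an open chain, now a diene with a double bond at each end of the chain. C1 becomes a terminal methylene, C3 keeps the isopropyl group, and C9 keeps the methyl group. No hydrogen moves: C1 keeps two, C5 and C9 keep one each. C9 is now an alkene carbon, and the diene has no stereocentre. The double bond at C9-C5 is drawn cis, with the methyl group and C3 on the same side. All the bonds that change lie inside the ring, so the isopropyl and methyl groups only ride along.

Now the height of the barrier between the ring and the two products.

Each number in a solvent rests on single points at the gas-phase geometries, in electronic energy at B3LYP-D3(BJ)/def2-SVP, and is set against the gas phase; the barrier is counted from the minimum at the reactant end of the path; up to 0.5 kcal/mol counts as about the same. For this step the calculation gives a barrier of 23.2 kcal/mol in the gas phase. In the conductor-like model acetonitrile raises the barrier by 1.5 kcal/mol and toluene raises it by 1.0 kcal/mol. In SMD acetonitrile raises the barrier by 1.5 kcal/mol and toluene raises it by 0.9 kcal/mol. The conductor-like model and SMD lie within 0.5 kcal/mol of each other in the barrier, for each solvent. S6 keeps both its oxygens on either side of the arrow. By charge is meant the IAO charge. The labelled atoms are the ring atoms as drawn, S6, C1, C3, C5 and C9: C9-S6 and C1-S6 break, C9-C5 rises to a double bond, C3-C1 rises to a double bond, and C5-C3 drops to a single bond. At the transition state the labelled atoms bear 0.64 e less charge, signs aside, than at the reactant end of the path. In every 100 steps computed alike whose labelled atoms bear over 0.10 e less charge, signs aside, at the transition state, acetonitrile in the conductor-like model lowers the barrier in 31, raises it in 33 and leaves it about the same in 36: this step belongs to the 33 with the higher barrier; in SMD acetonitrile raises this step's barrier. B3LYP-D3(BJ)/def2-SVP puts this step's gas-phase barrier too low: on the same geometries ωB97M-V/def2-TZVP gives 38.7 kcal/mol.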